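`C[Si:2](C)(C)[C:7](c1cccc(C#N)c1)=[O:8]`

Both reactions start from the same core: a carbonyl carbon C7, double-bonded to O8 and carrying a trimethylsilyl group through Si2. The 3-cyanophenyl member is drawn as `C[Si:2](C)(C)[C:7](c1cccc(C#N)c1)=[O:8]>>C[Si:2](C)(C)[O:8][C:7]c1cccc(C#N)c1`, and the 4-chlorophenyl member as `C[Si:2](C)(C)[C:7](c1ccc(Cl)cc1)=[O:8]>>C[Si:2](C)(C)[O:8][C:7]c1ccc(Cl)cc1`. In each, Si2-O8 forms, Si2-C7 breaks and C7-O8 drops to a single bond.

What differs? Only the aryl group on C7, an atom whose bond to Si2 breaks. The ring is attached directly to that reacting carbon. The cyano group and the chlorine atom stand out on the ring, at the meta and para positions respectively, and neither touches a reacting atom.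

What does this one change do to the barrier? Unless something else is named, an energy here is an electronic energy at ωB97M-V/def2-TZVP on geometries from B3LYP-D3(BJ)/def2-SVP in the gas phase, and a barrier is counted from the reactant at its lowest located minimum. In the calculation, the 3-cyanophenyl member has a barrier of 29.5 kcal/mol in electronic energy above the reactant at its lowest located minimum at ωB97M-V/def2-TZVP//B3LYP-D3(BJ)/def2-SVP in the gas phase for the 3-cyanophenyl member. The 4-chlorophenyl member comes to a barrier of 28.5 kcal/mol in electronic energy above the reactant at its lowest located minimum at ωB97M-V/def2-TZVP//B3LYP-D3(BJ)/def2-SVP in the gas phase for the 4-chlorophenyl member. Set side by side, the barrier in electronic energy above the reactant at its lowest located minimum at ωB97M-V/def2-TZVP//B3LYP-D3(BJ)/def2-SVP in the gas phase of the 4-chlorophenyl member lies 1.1 kcal/mol below that of the 3-cyanophenyl member.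

How do the bonds stand at the saddle point? The changed group sits on C7, and the bond to ask about is Si2-C7. Then comes Si2-O8, at the other end of the silicon shift. By bond order is meant the Wiberg bond order in the IAO basis, by charge the IAO charge, at B3LYP-D3(BJ)/def2-SVP. In the optimised structures, at the transition state of the 4-chlorophenyl member, Si2-C7 is less advanced than Si2-O8.

And the distances and charges of the reacting atoms? The two members are about the same in the Si2-O8 distance, the Si2-C7 distance, the charge on Si2, the charge on C7 and the charge on O8, all at the transition state.

Where on the path does the saddle point stand? The transition state is central in both members.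

Where does the step end? The products are `C[Si:2](C)(C)[O:8][C:7]c1cccc(C#N)c1` and `C[Si:2](C)(C)[O:8][C:7]c1ccc(Cl)cc1`, each with C7 bonded to O8 and the ring alone. For these two, the reaction energy in electronic energy between the separate, relaxed molecules of the two sides at ωB97M-V/def2-TZVP//B3LYP-D3(BJ)/def2-SVP in the gas phase for the 3-cyanophenyl member, 21.7 kcal/mol, and that for the 4-chlorophenyl member, 21.5 kcal/mol, are about the same.

How far does the difference between the members hang on the method? The 3-cyanophenyl member shows a barrier of 36.2 kcal/mol in electronic energy above the reactant at its lowest located minimum at B3LYP-D3(BJ)/def2-SVP in the gas phase for the 3-cyanophenyl member. The 4-chlorophenyl member shows a barrier of 35.2 kcal/mol in electronic energy above the reactant at its lowest located minimum at B3LYP-D3(BJ)/def2-SVP in the gas phase for the 4-chlorophenyl member.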